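`Fc1ccc([C:5]#[N+:3][O-:9])cc1.Cl[C:6]#[CH:7]>>Fc1ccc(-[c:5]2[n:3][o:9][cH:7][c:6]2Cl)cc1`

`Fc1ccc([C:5]#[N+:3][O-:9])cc1.C[C:6]#[CH:7]>>C[c:6]1[c:5](-c2ccc(F)cc2)[n:3][o:9][cH:7]1`

Each of the two reactions drawn here, read from left to right, is a 1,3-dipolar cycloaddition of a nitrile oxide to an alkyne.

What stays the same in the chloro member and the methyl member is the nitrile oxide, `[O-:9][N+:3]#[C:5]c1ccc(F)cc1`, with a para-fluorophenyl ring on C5. C5 is triple-bonded to N3, which carries a formal positive charge, and N3 is singly bonded to O9, which carries a formal negative charge. Its partner in each case is a terminal alkyne: C6 is triple-bonded to C7, and C7 bears a hydrogen. Two bonds form, C5-C6 and O9-C7, and neither reaction as drawn breaks a bond outright. The drawing takes C5-N3 from a triple to a double bond, and C6-C7 likewise. One group differs between the partners, the substituent on C6: a chlorine atom in the chloro member, `[CH:7]#[C:6]Cl`, and a methyl group in the methyl member, `[CH:7]#[C:6]C`. That group sits directly on an atom of the new C5-C6 bond. Each product is an isoxazole, a ring of five atoms running C5, N3, O9, C7, C6, with the para-fluorophenyl ring on C5, the varied group on C6 and a hydrogen on C7: `Fc1ccc(-c2nocc2Cl)cc1` for the chloro member and `Cc1conc1-c1ccc(F)cc1` for the methyl member.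

The zero of both barriers is the separated molecules; every barrier below is computed at B3LYP-D3(BJ)/def2-SVP in the gas phase; no structure is optimised anew for the other kind of energy: geometries and harmonic frequencies are those of B3LYP-D3(BJ)/def2-SVP; two barriers that lie 1.0 kcal/mol or less apart count as too close to call; 298.15 K and 1 atm, ideal gas, are the conditions of the free energies; the free energy, unlike the electronic energy, counts that two separate molecules give up free motion to reach one saddle point.

In electronic energy the calculation gives 11.8 kcal/mol for the chloro member and 13.0 kcal/mol for the methyl member; the chloro member's is the lower by 1.2 kcal/mol.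

The barriers in free energy are 22.7 kcal/mol for the chloro member and 23.9 kcal/mol for the methyl member; between the two lies a gap of 1.2 kcal/mol, the chloro member being the lower.

Going from electronic energy to free energy, the barrier of the chloro member moves by +10.9 kcal/mol, that of the methyl member by +10.9 kcal/mol; the gap, the methyl member's barrier less the chloro member's, stays at +1.2 kcal/mol: no move, to the tenth.

Among 101 counted pairs that 82 reactions of the class form, the median size of a barrier's move is 12.2 kcal/mol, that of a gap's move 0.7 kcal/mol; 1.2 kcal/mol or less holds for eight of ten gaps; where the gap is called in electronic energy, in 51 pairs, the order holds in free energy in 39, turns in none and is too close to call in 12; this pair is among those counted.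

Where a further pair of the class comes in, the gap in electronic energy stands for the gap in free energy, give or take 1.2 kcal/mol in eight cases of ten; a single barrier is another matter: its median move, 12.2 kcal/mol, is at least twice the gap's, 0.7 kcal/mol; how true the harmonic treatment is lies outside these numbers.

Worked on this pair: a move of 0.0 kcal/mol, within the 1.2 kcal/mol that eight of ten keep; and the order stands: the lower barrier is the chloro member's in electronic energy and in free energy.

How often such an estimate holds was counted on some computed cases of the class; for further cases it may hold less often.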